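Groups at the reacting atoms come straight off the drawing: `Clc1cccc([C:1](=[S:9])[O:7][c:5]2ccccc2)c1>>Clc1cccc([C:1]([S:9][c:5]2ccccc2)=[O:7])c1`. As drawn, from left to right, this step is a 1,3 shift of an aryl group from oxygen to sulfur in O-aryl thiono compounds.

The reactant is a neutral molecule built around C1. That carbon carries three groups: S9 through a double bond, O7 through a single bond, and a chlorophenyl ring. The chlorine on that ring stands meta to the ring carbon joined to C1. S9 is terminal, bonded to C1 and to nothing else. O7 is the bridging atom, joined to C1 on one side and to C5 on the other. C5 is the ipso carbon of an unsubstituted phenyl ring: it carries O7 and two ring carbons, and it bears no hydrogen. Both aryl groups are six-membered carbon rings, but the reacting atoms stand differently with respect to them: C1 lies outside the chlorophenyl ring, while C5 is a member of the phenyl ring. O7 and S9 are both neighbours of C1, one atom apart with C1 between them.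

Now the bond changes. At C5, the bond C5-O7 breaks and the bond C5-S9 forms. At C1, O7-C1 rises to a double bond and C1-S9 drops to a single bond. What is new in the product: S9 bridges C1 and C5, O7 is terminal on C1, and the ipso carbon C5 bears sulfur.

The two barriers are taken from the reactant at its lowest located minimum; one level serves throughout, B3LYP-D3(BJ)/def2-SVP, for geometries and harmonic frequencies too; free energies are for an ideal gas at 1 atm, 298.15 K; in this class one molecule passes through the saddle point. A free energy of activation holds more than the electronic barrier: the changes in zero-point energy and thermal enthalpy, and the entropy change times minus the temperature. -0.8 kcal/mol: that is the correction of this step, whose barrier is 42.2 kcal/mol in electronic energy and 41.4 kcal/mol in free energy. The median of the corrections over 253 counted steps of this class is -1.1 kcal/mol; between -1.8 kcal/mol and -0.4 kcal/mol lie four of five; the step told here lies inside that range. Once 1.1 kcal/mol was taken off, the electronic barrier came within the margin, 0.7 kcal/mol, of the barrier in free energy in at least four of five counted steps; estimate a further step likewise. Here: 41.1 kcal/mol with the median correction, 41.4 kcal/mol by the calculation: 0.3 kcal/mol apart, inside the margin.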